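The bonds to make and the bonds to change carry their labels in the reaction as drawn: `[CH:3]#[N+:5][CH2-:1].CC[C:6]#[C:2]C(=O)OC>>CC[C:6]1=[C:2](C(=O)OC)[CH2:1][N:5]=[CH:3]1`. The step drawn here, read from left to right, is a 1,3-dipolar cycloaddition of a nitrile ylide to an alkyne.

Two bonds form, C3-C6 and C1-C2. No bond breaks as drawn, and C6-C2 drops to a double bond. N5-C1 is drawn as a single bond on both sides of the arrow.

The ylide `[CH:3]#[N+:5][CH2-:1]` is a chain of three heavy atoms: C3, N5 and C1. C3 is one end of the chain; it carries one hydrogen and is joined to N5 by a triple bond. N5 carries the formal plus charge and has no hydrogen. C1 is the other end, a methylene carbon with two hydrogens and the formal minus charge.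

The alkyne `CC[C:6]#[C:2]C(=O)OC` has its triple bond between C6 and C2, inside the carbon chain, and neither of these two atoms carries a hydrogen. C6 bears an ethyl group. C2 bears a methyl ester group, attached through its carbonyl carbon.

The drawing pairs the ends of the ylide with the alkyne carbons in one particular way: C3, the end with the hydrogen, bonds to the ethyl-bearing C6, and the methylene end C1 bonds to the ester-bearing C2.

What is new in the product `CC[C:6]1=[C:2](C(=O)OC)[CH2:1][N:5]=[CH:3]1` is a five-membered ring of C6, C2, C1, N5 and C3, with a double bond between C6 and C2, another between N5 and C3, and no formal charge on any atom.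

Both barriers are electronic energies in the gas phase, counted from the separated molecules, on geometries from B3LYP-D3(BJ)/def2-SVP. This step's barrier reads 2.2 kcal/mol at B3LYP-D3(BJ)/def2-SVP and 4.8 kcal/mol at ωB97M-V/def2-TZVP, a move by +2.6 kcal/mol. Over 50 steps of the class, computed alike, that change has a median of +2.9 kcal/mol; its middle eight tenths run from +2.4 kcal/mol to +4.6 kcal/mol: this step lies inside that span. Add the class's median to a barrier at B3LYP-D3(BJ)/def2-SVP: in eight of ten or more of these steps the sum lay within 1.7 kcal/mol of the barrier at ωB97M-V/def2-TZVP; on a next step of the class allow for as much. For this step the sum is 5.1 kcal/mol and the barrier at ωB97M-V/def2-TZVP 4.8 kcal/mol: 0.3 kcal/mol apart, within the allowance; without the median added the miss is 2.6 kcal/mol; this step is one of the 50 steps counted.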